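Start with what is drawn. The reactant `COC(=O)[c:7]1[c:9]([O:3][CH2:4][CH:2]=[CH2:6])[cH:8][cH:13][cH:11][cH:12]1` is a benzene ring that carries an allyl ether oxygen, O3, on C9. On one side of C9 sits C7, which bears the methyl ester group; on the other side sits C8, which bears only a hydrogen. The allyl chain runs from O3 through the methylene C4 and the middle carbon C2 to the terminal methylene C6.

The product `COC(=O)[C:7]1=[CH:12][CH:11]=[CH:13][C@@H:8]([CH2:6][CH:2]=[CH2:4])[C:9]1=[O:3]` tells what has to happen. C8-C6 forms, so the far end of the allyl chain becomes attached to the ring carbon next to the ether. O3-C4 breaks, and the oxygen stays on C9. C9-O3 rises to a double bond, which gives a ketone. Within the chain, C4-C2 rises to a double bond and C2-C6 drops to a single bond, so the allyl group arrives turned end for end. C8 keeps its hydrogen and becomes a stereocentre, and the ring is left as a cyclohexadienone with the ester still on C7.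

At the saddle point, six of the labelled atoms, O3, C4, C2, C6, C8 and C9, make up a ring, and the calculation finds it in a chair shape. The rest of the carbocycle lies outside that ring and still has bonds that change.

The geometries of the saddle point and of the minima on both sides were optimised at B3LYP-D3(BJ)/def2-SVP; each other level is a single point on them. How high is the climb, and how does the number depend on the level chosen? A word on conventions: what follows is electronic energy at B3LYP-D3(BJ)/def2-SVP in the gas phase wherever nothing else is named, with each barrier counted from the reactant at its lowest located minimum.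

The shifts come before the barriers, beginning with the level closest in name to the geometry's own: going from B3LYP-D3(BJ)/def2-SVP to B3LYP/6-31G(d)//B3LYP-D3(BJ)/def2-SVP, in electronic energy in the gas phase, raises the barrier, counted from the reactant at its lowest located minimum, by 2.0 kcal/mol. With another family and a triple-zeta basis, going from B3LYP-D3(BJ)/def2-SVP to PBE0-D3(BJ)/def2-TZVP//B3LYP-D3(BJ)/def2-SVP, in electronic energy in the gas phase, raises the barrier, counted from the reactant at its lowest located minimum, by 1.9 kcal/mol. Three levels remain that share one name and differ in basis set. In the calculation, going from B3LYP-D3(BJ)/def2-SVP to M06-2X/6-31G(d)//B3LYP-D3(BJ)/def2-SVP, in electronic energy in the gas phase, raises the barrier, counted from the reactant at its lowest located minimum, by 7.2 kcal/mol. For the next of them, going from B3LYP-D3(BJ)/def2-SVP to M06-2X/6-311+G(d,p)//B3LYP-D3(BJ)/def2-SVP, in electronic energy in the gas phase, raises the barrier, counted from the reactant at its lowest located minimum, by 5.6 kcal/mol. Finally, going from B3LYP-D3(BJ)/def2-SVP to M06-2X/def2-TZVP//B3LYP-D3(BJ)/def2-SVP, in electronic energy in the gas phase, raises the barrier, counted from the reactant at its lowest located minimum, by 7.4 kcal/mol.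

As for the barriers themselves, the barrier in electronic energy above the reactant at its lowest located minimum in the gas phase, always with the saddle point and the minima on both sides as optimised at B3LYP-D3(BJ)/def2-SVP, comes to 33.5 kcal/mol at B3LYP-D3(BJ)/def2-SVP, 35.5 kcal/mol at B3LYP/6-31G(d), 39.1 kcal/mol at M06-2X/6-311+G(d,p), 40.7 kcal/mol at M06-2X/6-31G(d), 40.9 kcal/mol at M06-2X/def2-TZVP and 35.4 kcal/mol at PBE0-D3(BJ)/def2-TZVP.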